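`CC(C)(C)O[C@:2]1(C)[CH:3]=[CH:4][CH2:5]1`

Start with the bonds to be made and broken, C2-C5, C2-C3, C3-C4 and C4-C5, and read each of them off the reaction as drawn: `CC(C)(C)O[C@:2]1(C)[CH:3]=[CH:4][CH2:5]1>>CC(C)(C)O/[C:2](C)=[CH:3]/[CH:4]=[CH2:5]`. The step drawn here, read from left to right, is an electrocyclic ring opening of a cyclobutene. What do you have on the left? The reactant, `CC(C)(C)O[C@:2]1(C)[CH:3]=[CH:4][CH2:5]1`, is a four-membered ring of carbon atoms, and you walk round it as C2, C3, C4, C5 and back to C2. C3 and C4 carry the ring's double bond, with one hydrogen on each. C5 is a methylene carbon with two hydrogens. C2 has no hydrogen: besides its two ring bonds, it bears a methyl group and the oxygen of a tert-butoxy group. C2 is drawn as a stereocentre. Now, which bond goes? C2-C5 breaks, and the ring is open. How many new links form between atoms that were apart? None: each of the other changes sits on a bond that the reactant already has. C2-C3 rises to a double bond, C4-C5 rises to a double bond, and C3-C4 drops to a single bond. What do you get on the right? An open chain, `[CH2:5]=[CH:4]/[CH:3]=[C:2](\C)OC(C)(C)C`, a diene with its two double bonds joined through C3-C4. C2 now bears the methyl group and the oxygen at one end of a double bond, and C5 has become a terminal methylene. You will see one configuration drawn at C2-C3: the oxygen stands across that double bond from C4, and the methyl group stands on the same side as C4. On geometries from B3LYP-D3(BJ)/def2-SVP throughout: electronic energies in the gas phase, with barriers from the reactant at its lowest located minimum. This step's barrier reads 24.6 kcal/mol at B3LYP-D3(BJ)/def2-SVP and 23.1 kcal/mol at B3LYP-D3(BJ)/def2-TZVP, a move by -1.5 kcal/mol. Its class, 208 steps computed alike, has a median of -2.1 kcal/mol for that change, with eight of ten from -2.4 kcal/mol to -1.6 kcal/mol: this step lies over the upper end of that span. The barrier at B3LYP-D3(BJ)/def2-SVP with the class's median added came within 0.5 kcal/mol of the barrier at B3LYP-D3(BJ)/def2-TZVP in eight of ten or more of these steps: allow for as much on a next step of the class. Held against this step: the sum, 22.5 kcal/mol, lies 0.6 kcal/mol from the barrier at B3LYP-D3(BJ)/def2-TZVP, 23.1 kcal/mol: outside the allowance.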